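`O=[N+]([O-])[c:4]1nc[cH:5][n:9][n:8]1.CC(C)(c1ncco1)[C:6]#[CH:1]`

A nitro group stands on C4 of the six-membered ring in the reaction `O=[N+]([O-])[c:4]1nc[cH:5][n:9][n:8]1.CC(C)(c1ncco1)[C:6]#[CH:1]>>CC(C)(c1ncco1)[c:6]1[cH:5]cn[c:4]([N+](=O)[O-])[cH:1]1.[N:9]#[N:8]`. C4 is bonded to N8 and C5 to N9, N8 and N9 are neighbours, and the ring holds three nitrogen atoms. C5 bears a hydrogen. In the second molecule C1 is the alkyne end with its hydrogen, and C6 is the alkyne carbon bonded to a quaternary carbon, which holds two methyl groups and a five-membered ring of carbon, nitrogen and oxygen. Partner A is `O=[N+]([O-])[c:4]1nc[cH:5][n:9][n:8]1`, which bears C4, C5, N8 and N9, and partner B is `[CH:1]#[C:6]C(C)(C)c1ncco1`, which bears C1 and C6.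

Which bonds have to change? C4-C1 and C5-C6 form, C4-N8 and N9-C5 break, and N8 and N9 leave as dinitrogen. The new six-membered ring holds C1 and C6. The step drawn here, read from left to right, is a Diels-Alder reaction of a triazine or pyridazine with an alkyne in which dinitrogen leaves in the same kinetic step. From the saddle point the path followed at this level leads down to the aromatic ring and dinitrogen and passes the bicyclic adduct's geometry without stopping at a minimum.

What does the saddle point look like? Its structure has a single imaginary frequency of 479i cm-1, and the calculation places C4-C1 at 2.12 Å and C5-C6 at 2.25 Å and C4-N8 at 1.38 Å and N9-C5 at 1.38 Å at the transition state. For comparison, the ring bonds that break start from C4-N8 at 1.32 Å at the reactant end of the path and N9-C5 at 1.33 Å.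

Which bonds carry the motion over the saddle point? C4-C1 makes up 55% of the stretching of the four forming and breaking bonds in the imaginary mode, and C5-C6 makes up 42% of the stretching of the four forming and breaking bonds in the imaginary mode.

How far has each bond come? By bond order is meant the Wiberg bond order in the IAO basis, by charge the IAO charge, at B3LYP-D3(BJ)/def2-SVP. C4-C1 has made 25% of its change in bond order at the transition state, and C5-C6 has made 22% of its change in bond order. On the breaking side, C4-N8 has made 17% of its change in bond order, and N9-C5 has made 14% of its change in bond order. On average the four forming and breaking bonds stand at 20% of their change in bond order, and the transition state is early.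

In what sequence do the bonds move? Along the path C4-C1 and C5-C6 change together. For the ring bonds that go, along the path C4-N8 lags behind C4-C1, and along the path N9-C5 lags behind C5-C6. The path runs in two stages through a single transition state, with no minimum between them.

Now energies enter. The setting, unless another is named: electronic energy, ωB97M-V/def2-TZVP//B3LYP-D3(BJ)/def2-SVP, the gas phase, with a barrier measured from the separated molecules.

Which partner gives electrons? The frontier orbitals come first: the gap from the HOMO of partner A to the LUMO of partner B at B3LYP-D3(BJ)/def2-SVP, 7.3 eV, is larger than the gap from the HOMO of partner B to the LUMO of partner A at B3LYP-D3(BJ)/def2-SVP, 3.6 eV. Partner B brings -0.23 e on C1 at the reactant end of the path and -0.05 e on C6. It then carries -0.19 e on C1 at the transition state and 0.00 e on C6. Partner A brings 0.27 e on C4 at the reactant end of the path and -0.03 e on C5. It then carries 0.24 e on C4 at the transition state and -0.06 e on C5.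

What does it cost to bend each partner into shape? The electronic distortion energy of partner A at B3LYP-D3(BJ)/def2-SVP in the gas phase, 22.5 kcal/mol, is larger than that of partner B, 12.3 kcal/mol. Once bent, the two partners meet with an electronic interaction energy of -22.4 kcal/mol between the two distorted partners at the transition state at B3LYP-D3(BJ)/def2-SVP in the gas phase.

How high is the barrier? The calculation arrives at a 17.1 kcal/mol barrier in electronic energy above the separated molecules at ωB97M-V/def2-TZVP//B3LYP-D3(BJ)/def2-SVP in the gas phase.

Where does the step end? It closes on a reaction energy that comes to -110.1 kcal/mol in electronic energy between the separate, relaxed molecules of the two sides at ωB97M-V/def2-TZVP//B3LYP-D3(BJ)/def2-SVP in the gas phase.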